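`C[C:3](C)=[N+:7]=[N-:1].C[C:8](C)=[CH:6]CC#N`

Two bonds have to be made here, C3-C6 and N1-C8, in the reaction `C[C:3](C)=[N+:7]=[N-:1].C[C:8](C)=[CH:6]CC#N>>C[C:3]1(C)[N:7]=[N:1][C:8](C)(C)[CH:6]1CC#N`. As drawn, from left to right, this step is a 1,3-dipolar cycloaddition of a diazo compound to an alkene. No bond is drawn as breaking. Still, the drawing asks for more than the two new bonds: C3-N7 drops to a single bond, and C6-C8 drops to a single bond.

Let us read the left-hand side slowly. In the first partner, C3 carries two methyl groups and is doubly bonded to N7, which is doubly bonded to the terminal atom N1. N7 bears the formal positive charge and N1 the formal negative one. In the second partner, C8 carries two methyl groups and is doubly bonded to C6, and C6 carries one hydrogen and the chain that ends in the cyano group.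

Now the right-hand side. The product holds a five-membered ring. We can trace it on the board: C3, N7, N1, C8, C6 and back to C3. C3 is now bonded to its two methyl groups, N7 and C6, while C8 is bonded to its two methyl groups, N1 and C6. The two nitrogens are joined by a double bond, and the chain with the cyano group stays on C6.

Two conventions go on the board. Unless something else is named, barriers are counted from the complex of the two partners and given in electronic energy, in the gas phase, at B3LYP-D3(BJ)/def2-SVP. The bond orders are of Wiberg's kind, in the IAO basis.

We start at the reactant end and watch the pairs C3, C6 and N1, C8. In the calculation, the point at 2% of the stretch of the path in which the bonds change has an electronic energy at B3LYP-D3(BJ)/def2-SVP in the gas phase of 8.7 kcal/mol above the complex of the two partners, with 2.73 Å for C3-C6 (bond order 0.05), 2.59 Å for N1-C8 (0.05).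

How high is the climb? The calculation gives a barrier of 17.7 kcal/mol above the complex of the two partners, in electronic energy at B3LYP-D3(BJ)/def2-SVP in the gas phase. Beside it stands a barrier of 18.6 kcal/mol above the complex of the two partners, in electronic energy at ωB97M-V/def2-TZVP//B3LYP-D3(BJ)/def2-SVP in the gas phase.

Where does the transition state lie on the way? 39% of the stretch of the path in which the bonds change lies before the transition state.

How far have the forming bonds come at that saddle point? At the transition state the two forming bonds stand, on average, at 32% of their change in bond order; under 40% counts as early and over 60% as late, so it is early; the per cent of the stretch measures something else, the place on the way.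

Which of C3-C6 and N1-C8 has come further there? C3-C6 and N1-C8 are about equally far along at the transition state.

Do these two bonds change together, or does one go before the other? Along the path C3-C6 and N1-C8 change together.

Where along the way is each of them half changed? C3-C6 is half changed at 50% of the stretch of the path in which the bonds change, and N1-C8 is half changed at 54% of that stretch. The path runs in one stage.

We go back to the same pairs of atoms, C3, C6 and N1, C8, on the far side of the saddle point. Here the point at 99% of the stretch of the path in which the bonds change has an electronic energy at B3LYP-D3(BJ)/def2-SVP in the gas phase of 19.5 kcal/mol below the complex of the two partners, with 1.66 Å for C3-C6 (bond order 0.92), 1.62 Å for N1-C8 (0.88).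

Still, at 99% of that stretch the path is not yet at its end: the energy there lies 8.0 kcal/mol above the minimum at the product end of the path. The step has a reaction energy that comes to -27.5 kcal/mol between the minima at the two ends of the path, in electronic energy at B3LYP-D3(BJ)/def2-SVP in the gas phase. On the same geometries the more reliable ωB97M-V/def2-TZVP gives this step a reaction energy of -37.7 kcal/mol.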